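Student: In `C[C@H:9]1C[C@H:2]1[O+:8]=[CH-:5]>>C[C@H:9]1C[C@H:2]2[O:8][C@@H:5]12`, which bonds change, and how far have they come at the saddle point?

Tutor: Look at the ring of three reacting atoms, C9, C2 and C5. In the reactant `[CH-:5]=[O+:8][C@@H:2]1C[C@@H:9]1C`, C9 and C2 are neighbours in a cyclopropane; C9 carries a methyl group and C2 carries O8. C5 stands outside that ring, drawn with a double bond to O8, a formal negative charge on itself and a formal positive charge on O8. In the product `C[C@H:9]1C[C@H:2]2[O:8][C@@H:5]12`, C5 has single bonds to both ring carbons. Read side by side, the drawings say this: C9-C2 breaks, C9-C5 forms, C2-C5 forms, and O8-C5 drops to a single bond. So C5 is inserted between two carbons that were bonded, and the product holds a four-membered carbon ring that shares an edge with an epoxide made of C2, O8 and C5.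

That leaves several things open. How long are the three changing bonds at the saddle point? Do the two new bonds to C5 have equal lengths there? Which side does the saddle point look like? How high is the climb?

The data set of Grambow, Pattanaik and Green gives the saddle point and the energies at B97-D3/def2-mSVP: electronic energies in the gas phase, each side as the set optimised it. Ours, at B3LYP-D3(BJ)/def2-SVP on the set's geometries, are the bond orders (Wiberg, IAO basis), the IAO charges and any energy named at that level. The set checked that the motion of the imaginary mode fits the bonds that change, and it reports no path followed down from the saddle point. In the set the step runs the other way round, from the side told here as the product; the barrier at the set's level is counted from the set's own energies of the saddle point and of the side told here as the reactant.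

Take the bond of the cyclopropane to begin with: the optimised structures have C9-C2 measuring 1.50 Å in the reactant and C9-C2 measuring 1.67 Å at the transition state. On the two contacts of C5: C9-C5 at the transition state, 2.37 Å, is longer than C2-C5, 1.89 Å. The bond orders speak to the same pair, where the bond order of C2-C5 at the transition state, 0.34, is larger than that of C9-C5, 0.19. On how much of the change is made over all three: the three forming and breaking bonds have made 26% of their change in bond order on average at the transition state. As to which side the saddle point looks like, the transition state is early.

Now the energies. The calculation finds a 31.3 kcal/mol barrier above the reactant. Between the two sides there is a -45.6 kcal/mol reaction energy. The way back faces a 76.9 kcal/mol reverse barrier above the product.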